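A forecaster working on this case could see the drawn structures and the list of bonds that change, and it could see no number of the calculation. The height of the barrier and the lengths of the changing bonds at the transition state would have to be reasoned out from those structures alone.

The reaction as drawn is `Oc1ccc([C@@H]2C(c3cc(O)cc(O)c3)=C(Cc3cc[c:4]([O-:2])cc3)c3cc(O)cc(O)c32)cc1.C[CH2:1][Br:8]>>C[CH2:1][O:2][c:4]1ccc(CC2=C(c3cc(O)cc(O)c3)[C@@H](c3ccc(O)cc3)c3c(O)cc(O)cc32)cc1.[Br-:8]`. As drawn, from left to right, this step is a displacement of halide from an alkyl halide by an aryloxide. In the substrate O2 bears the formal negative charge and is bonded to the ring carbon C4, and in the bromoethane C1 is the methylene carbon that carries Br8. In the products O2-C1 is a new bond, C1-Br8 is lost, and Br8 is bromide.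

The forecaster pictured attack by O2 on the backside of C1, with bromide leaving from the opposite side. The forecaster reasoned that the charge on O2 would be spread into the attached ring, and that this would make the oxygen a softer and less reactive nucleophile. It thought the methyl group on C1 would add a further cost. The forecaster judged that the remote hydroxyl groups should raise the barrier if anything. The barrier figure was expected to follow from these points together. For the geometry, the forecaster reasoned that exchanging a stabilized aryloxide for bromide would be only moderately exothermic. It concluded that the transition state should be fairly central. C1-Br8 should be clearly stretched at that point, and O2-C1 should stand above its final length.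

The computed values come next. For the energies, the level is OrbMol v2 in the gas phase, the energies are given in electronic energy and a barrier is counted from the complex of the two partners, unless something else is named. The neural network potential OrbMol v2 was trained to reproduce ωB97M-V/def2-TZVPD; only one starting conformer was followed. The calculation gives a 9.6 kcal/mol barrier. The blind forecast of 15.0 kcal/mol for the barrier came out 5.4 kcal/mol too high.

The electronic structure of the saddle point comes into view with two further quantities. The bond orders are of Wiberg's kind from GFN2-xTB and the charges are GFN2-xTB charges, on the potential's geometries. Of the two reactants, the substrate has given up charge at the transition state, and the bromoethane has taken up charge at the transition state. The calculation assigns an O2-C1 bond order of 0.29 at the transition state, a C1-Br8 bond order of 0.54 and an O2-C4 bond order of 1.33.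

The lengths remain. For the new carbon-oxygen bond, the optimised structures have an O2-C1 distance of 1.44 Å at the product end of the path beside an O2-C1 distance of 2.15 Å at the transition state. The forecast of 2.03 Å for O2-C1 came out 0.12 Å too short, which counts as a hit. For the carbon-bromine bond, the computed geometries hold a C1-Br8 distance of 1.99 Å at the reactant end of the path beside a C1-Br8 distance of 2.38 Å at the transition state. The forecast of 2.36 Å for C1-Br8 came out 0.02 Å too short, which counts as a hit.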